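Let us begin with what is drawn on the board. Here is one partner, `Fc1cc(F)cc(/[CH:3]=[S+:4]/[O-:7])c1`. C3 carries a hydrogen and a difluorophenyl ring, C3 is double-bonded to S4, and S4 carries O7, with a formal plus on S4 and a formal minus on O7. Here is the other partner, `FC(F)(F)[C:1]#[CH:9]`. C1 and C9 share a triple bond; C1 bears the trifluoromethyl group and C9 bears a hydrogen. The three-atom unit has C3 and O7 as its ends, and the triple bond has C1 and C9 as its ends. We can pair these ends in two ways.

We write one pairing out: `Fc1cc(F)cc(/[CH:3]=[S+:4]/[O-:7])c1.FC(F)(F)[C:1]#[CH:9]>>Fc1cc(F)cc([C@H:3]2[S:4][O:7][CH:9]=[C:1]2C(F)(F)F)c1`. We call this the substituted carbon at carbon path: C3-C1 forms and O7-C9 forms. The drawn product, `Fc1cc(F)cc([C@H:3]2[S:4][O:7][CH:9]=[C:1]2C(F)(F)F)c1`, is a five-membered ring of C3, S4, O7, C9 and C1, with the aryl-bearing C3 joined directly to the carbon that holds the trifluoromethyl group. Now the other pairing: `Fc1cc(F)cc(/[CH:3]=[S+:4]/[O-:7])c1.FC(F)(F)[C:1]#[CH:9]>>Fc1cc(F)cc([C@@H:3]2[S:4][O:7][C:1](C(F)(F)F)=[CH:9]2)c1`. This is the substituted carbon at oxygen path: C3-C9 forms and O7-C1 forms. Its product, `Fc1cc(F)cc([C@H:3]2[CH:9]=[C:1](C(F)(F)F)[O:7][S:4]2)c1`, has the same five ring atoms in another sequence, and the trifluoromethyl group now stands on the carbon bonded to O7. On both paths C3-S4 drops to a single bond and C1-C9 drops to a double bond.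

What would one expect from these structures alone? The forecaster reasoned that the polarised triple bond would leave C9 the carbon most depleted of electron density. It reasoned that C3 would be the more nucleophilic end of the three-atom unit and should seek out C9, but that premise is probably mistaken, since the more nucleophilic end of such a unit is usually the oxygen. The forecaster expected that negative charge would sit best on C1 next to the trifluoromethyl group. It also argued that bonding C3 to C9 would keep the two substituted ends apart. The forecaster thought that these arguments would point the same way. The forecaster expected that the substituted carbon at oxygen path would have the lower barrier, and it guessed a size for the gap between the two.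

Barriers are counted from the separated molecules; unless something else is named they are given in electronic energy, in the gas phase, at ωB97M-V/def2-TZVP//B3LYP-D3(BJ)/def2-SVP. The blind forecast that the substituted carbon at oxygen path would have the lower barrier does not hold: the barrier in electronic energy above the separated molecules at ωB97M-V/def2-TZVP//B3LYP-D3(BJ)/def2-SVP in the gas phase on the substituted carbon at carbon path, 14.9 kcal/mol, is lower than that on the substituted carbon at oxygen path, 17.4 kcal/mol. As for the size of the separation, the blind forecast of 2.5 kcal/mol for the gap by which the substituted carbon at oxygen path would lie below the other, both barriers taken in electronic energy above the separated molecules at ωB97M-V/def2-TZVP//B3LYP-D3(BJ)/def2-SVP in the gas phase, came out 5.0 kcal/mol too large.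

We put the two barriers side by side on the board: the barrier in electronic energy above the separated molecules at ωB97M-V/def2-TZVP//B3LYP-D3(BJ)/def2-SVP in the gas phase of the substituted carbon at oxygen path lies 2.5 kcal/mol above that of the substituted carbon at carbon path. The substituted carbon at carbon path is favoured over the substituted carbon at oxygen path, of the paths computed.

Now we look at the transition states, where the reacting atoms form a ring of five atoms on each path. By bond order is meant the Wiberg bond order in the IAO basis, by charge the IAO charge, at B3LYP-D3(BJ)/def2-SVP. The transition state is early in both paths. How far have the new bonds come? C3-C1 stands at 27% of its change in bond order at the transition state of the substituted carbon at carbon path, and O7-C9 stands at 30% of its change in bond order. At the transition state of the substituted carbon at carbon path, O7-C9 and C3-C1 are about equally far along. We turn to the other path: C3-C9 stands at 31% of its change in bond order at the transition state of the substituted carbon at oxygen path, and O7-C1 stands at 27% of its change in bond order.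

Which atoms tell the two saddle points apart? The two paths are about the same in the charge on C3 and the charge on O7, all at the transition state. And the carbons of the triple bond? They carry -0.16 e on C1 at the transition state of the substituted carbon at carbon path and -0.06 e on C9. Those two carbons carry -0.20 e on C9 at the transition state of the substituted carbon at oxygen path and -0.02 e on C1.

Now we go over to the product side of the board. The reaction energy in electronic energy between the separate, relaxed molecules of the two sides at ωB97M-V/def2-TZVP//B3LYP-D3(BJ)/def2-SVP in the gas phase on the substituted carbon at oxygen path, -56.5 kcal/mol, is higher than that on the substituted carbon at carbon path, -59.9 kcal/mol. One comparison remains for us to write up: the barrier in electronic energy above the separated molecules at B3LYP-D3(BJ)/def2-SVP in the gas phase on the substituted carbon at carbon path, 4.8 kcal/mol, is lower than that on the substituted carbon at oxygen path, 8.5 kcal/mol.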